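`[CH:8]#[N+:6][S-:4].C/[CH:5]=[N:7]/c1ccccc1>>C[C@H:5]1[S:4][N:6]=[CH:8][N:7]1c1ccccc1`

`FC(F)(F)[C:8]#[N+:6][S-:4].C/[CH:5]=[N:7]/c1ccccc1>>C[C@@H:5]1[S:4][N:6]=[C:8](C(F)(F)F)[N:7]1c1ccccc1`

Taken from left to right as drawn, the one reaction is a 1,3-dipolar cycloaddition of a nitrile sulfide to an imine and so is the other.

The imine on the left-hand side is one and the same molecule in the hydrogen member and in the trifluoromethyl member: a methyl group on C5, a phenyl group on N7, and a double bond between those two atoms. Its partner on the left-hand side is the nitrile sulfide, an open chain of C8, N6 and S4, with a triple bond C8-N6, a positive formal charge on N6 and a negative one on S4. The right-hand side of each reaction holds one neutral molecule with a five-membered ring. That ring runs from S4 through N6, C8, N7 and C5 and back to S4. Two bonds stand there that the left-hand side lacks: C8-N7 forms between the two partners, and S4-C5 closes the ring. N7-C5 drops to a single bond, and C8-N6, triple on the left-hand side, is a double bond on the right-hand side. No link between two atoms is gone; the formal charges on N6 and S4 are. The two members differ in one group, the one on C8: a hydrogen atom in the hydrogen member, a trifluoromethyl group in the trifluoromethyl member. On each side of the reaction this group is bonded directly to C8, an atom whose bonds change.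

The reaction energies compared are electronic ones, from the single level B3LYP-D3(BJ)/def2-SVP; in the solvent model no structure is relaxed again: reactants and products stand as optimised in the gas phase; one definition serves both members: right-hand side less left-hand side, taken between the separate, relaxed molecules of the two sides; which member has the lower, that is the more negative, reaction energy is said only for differences above 1.0 kcal/mol.

The hydrogen member's reaction energy in the gas phase amounts to -44.6 kcal/mol, the trifluoromethyl member's to -47.6 kcal/mol; the difference comes to 3.0 kcal/mol, and the lower value belongs to the trifluoromethyl member.

The hydrogen member has a reaction energy of -43.3 kcal/mol in a conductor-like polarizable continuum model of toluene, the trifluoromethyl member one of -47.7 kcal/mol, so that the trifluoromethyl member lies 4.4 kcal/mol lower.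

The difference, the trifluoromethyl member's reaction energy less the hydrogen member's, is itself a reaction energy: that of a formal exchange, the trifluoromethyl member's reaction run forwards and the hydrogen member's run backwards.

On going from the gas phase to the conductor-like model of toluene the reaction energy of the hydrogen member shifts by +1.3 kcal/mol, the one of the trifluoromethyl member by -0.1 kcal/mol; the difference between the two changes by 1.4 kcal/mol, from -3.0 kcal/mol to -4.4 kcal/mol.

Within the class (67 counted pairs from 56 reactions), one reaction energy shifts by 1.3 kcal/mol and a pair's difference by 0.9 kcal/mol (median sizes); in eight pairs out of ten the difference changes by 1.2 kcal/mol at most; 51 pairs can be ranked in the gas phase, and in the conductor-like model of toluene the ranking is unchanged in 50, reversed in none and lost, as too close, in 1; this pair is part of that count.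

If a further pair from the class is to be judged, carry the difference in the gas phase over unchanged; eight times out of ten the difference in the conductor-like model of toluene lies within 1.2 kcal/mol of that; in 50 of the 51 ranked pairs the lower member stays the same; single reaction energies are shifted more, but less than twice as much: 1.3 kcal/mol against 0.9 kcal/mol in the median; what is measured is the change of medium, not the error of the continuum model.

In this pair the difference changes by 1.4 kcal/mol, outside the rule's 1.2 kcal/mol; the ranking is the same both times: the trifluoromethyl member lies lower in the gas phase and in the conductor-like model of toluene.

How often such an estimate holds was counted on some computed cases of the class; for further cases it may hold less often.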